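`N#C[C:8]1=[C:4](c2ccccc2Cl)[C@H:6]2O[C@@H:7]1[CH:5]=[CH:1]2`

Reading the drawing: the reacting carbons C8 and C4 share a double bond, C8 carries a cyano group and C4 an ortho-chlorophenyl group, and next to them stand C7 and C6, the two carbons spanned by the oxygen bridge. The whole step, labelled, is `N#C[C:8]1=[C:4](c2ccccc2Cl)[C@H:6]2O[C@@H:7]1[CH:5]=[CH:1]2>>N#C[C:8]#[C:4]c1ccccc1Cl.o1[cH:6][cH:1][cH:5][cH:7]1`. As drawn, from left to right, this step is a retro-Diels-Alder loss of an alkyne from a 7-oxanorbornadiene to a furan.

On the left stands one bicyclic molecule, a six-membered carbon ring with an oxygen bridge across it and two carbon-carbon double bonds. On the right stand two molecules. One is an open-chain alkyne, with the cyano group and the ortho-chlorophenyl group at opposite ends of its carbon-carbon triple bond. The other is furan, a five-membered ring of one oxygen and four carbons, with one hydrogen on each carbon.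

Two bonds break: C6-C4 and C7-C8. No bond appears between atoms that were unconnected on the left; every other change is one of drawn bond order between atoms already joined. The double bond between C8 and C4 is drawn as the triple bond of the alkyne. In the other fragment, C6-C1 rises to a double bond, C5-C7 rises to a double bond, and C1-C5 drops to a single bond. C6 and C7 each carry one hydrogen and are drawn as stereocentres on the left; in furan, neither is a stereocentre, and they are the two carbons bonded to oxygen.

The class is one in which one molecule becomes two; each reaction energy is the difference between the separate, relaxed molecules of the two sides: what the product side has, less what the reactant side has; the level is B3LYP-D3(BJ)/def2-SVP in the gas phase, for geometries and harmonic frequencies too; each species counts as an ideal gas at 1 atm, 298.15 K. This step has an electronic reaction energy of 13.5 kcal/mol; in free energy it stands at -3.2 kcal/mol: a correction of -16.7 kcal/mol. -14.7 kcal/mol is the entropy term by itself: splitting one molecule into two trades vibration for translation and rotation; the remaining -2.0 kcal/mol of the correction comes from zero-point energy and thermal enthalpy. Leaving the class aside and counting all 8,144 computed steps in which one molecule becomes two, none larger than 24 non-hydrogen atoms, the corrections have their median at -15.1 kcal/mol; -17.1 kcal/mol to -13.3 kcal/mol holds four in five; without a class to go by, the estimate is the electronic reaction energy less 15.1 kcal/mol, give or take 2.0 kcal/mol. The margin is too narrow for some kinds of splitting, though, which take off about 18 kcal/mol. Counting this class alone, 242 steps give a median correction of -15.6 kcal/mol, four in five between -17.3 kcal/mol and -14.8 kcal/mol; the step told here stands inside that range. The finer rule puts the reaction energy in free energy of a further step of the class at its electronic reaction energy less 15.6 kcal/mol, margin 1.7 kcal/mol, as far as that range reaches from the median; such a margin covers the correction alone and says nothing of how accurate either reaction energy is. The coarser rule, worked on this step, gives -1.6 kcal/mol where the calculation has -3.2 kcal/mol: 1.6 kcal/mol apart, inside the coarser rule's margin of 2.0 kcal/mol. Worked with the class's median, 13.5 kcal/mol less 15.6 kcal/mol comes to -2.1 kcal/mol, 1.1 kcal/mol from the computed -3.2 kcal/mol, inside the class's margin of 1.7 kcal/mol; of the two the class's rule lands nearer.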